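`C[N:7]1[C:4](=O)[CH2:1][C@:8]1(C)c1cccc(Cl)c1`

The bonds that have to break are C1-C4 and C8-N7, both in the four-membered ring of the reactant, as drawn in `C[N:7]1[C:4](=O)[CH2:1][C@:8]1(C)c1cccc(Cl)c1>>C[N:7]=[C:4]=O.C[C:8](c1cccc(Cl)c1)=[CH2:1]`. As drawn, from left to right, this step is a [2+2] cycloreversion of a beta-lactam to an alkene and an isocyanate. C8 carries a methyl group and a chlorophenyl group, N7 a methyl group, C4 the carbonyl oxygen, and C1 is a methylene carbon. On the product side, C1-C8 rises to a double bond in the alkene, and N7-C4 rises to a double bond in the isocyanate. Do the two breaking bonds go at the same pace, or does one of them run ahead? What happens to the charge at the atoms they leave?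

Charges are IAO charges and bond orders are Wiberg bond orders in the IAO basis, at B3LYP-D3(BJ)/def2-SVP. The optimised reactant has a C1-C4 distance of 1.54 Å at the reactant end of the path and a C8-N7 distance of 1.48 Å. The saddle point of the calculation has lengths of 1.65 Å for C1-C4 and 2.56 Å for C8-N7 at the transition state. The bond order of C1-C4 at the transition state, 0.72, is larger than that of C8-N7, 0.15. The other two ring bonds show C1-C8 with a bond order of 1.18 at the transition state and N7-C4 with a bond order of 1.47. Which of the two breaking bonds has come further? At the transition state, C8-N7 is further along than C1-C4. C8-N7 has covered 84% of the way to its product bond order at the transition state, while C1-C4 has covered 23% of the way to its product bond order. And where between reactant and product does this structure lie? The transition state is central, and the two breaking bonds have made 53% of their change in bond order on average at the transition state.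

Now the charges at the two ends of C8-N7. The calculation has N7 with a charge of -0.20 e at the reactant end of the path and N7 with a charge of -0.42 e at the transition state. The other end shows C8 with a charge of 0.14 e at the reactant end of the path and C8 with a charge of 0.19 e at the transition state.

How high is the barrier to this step, and where does the step end? Unless something else is named, an energy here is an electronic energy at ωB97M-V/def2-TZVP on geometries from B3LYP-D3(BJ)/def2-SVP in the gas phase and a barrier is counted from the minimum at the reactant end of the path. The climb comes out as a 51.9 kcal/mol barrier at ωB97M-V/def2-TZVP//B3LYP-D3(BJ)/def2-SVP in the gas phase, in electronic energy, above the minimum at the reactant end of the path. The step closes with a reaction energy of 13.1 kcal/mol at ωB97M-V/def2-TZVP//B3LYP-D3(BJ)/def2-SVP in the gas phase, in electronic energy, between the minima at the two ends of the path.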